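In `C/[N+:1]([CH2-:8])=[CH:2]\C#N.COC[C:6]#[CH:9]>>COC[C:6]1=[CH:9][C@@H:2](C#N)[N:1](C)[CH2:8]1`, the bonds to be made are C2-C9 and C8-C6, and no bond is drawn as broken outright. The step drawn here, read from left to right, is a 1,3-dipolar cycloaddition of an azomethine ylide to an alkyne. The left side holds two molecules. The ylide carries its positive formal charge on N1 and its negative formal charge on C8, a methylene end; N1 also bears a methyl group and is drawn double to C2, which bears one hydrogen and the cyano group. The alkyne has a triple bond between C9 and C6, with one hydrogen on C9 and a methoxymethyl group on C6. The right side holds one molecule, a neutral five-membered ring of N1, C2, C9, C6 and C8. C2-C9 joins the cyano-bearing carbon of the ylide to the hydrogen-bearing end of the alkyne, and C8-C6 joins the methylene end to the alkyne carbon with the methoxymethyl group. C9-C6 is drawn double in the product. The nitrogen-carbon double bond of the ylide is gone: N1 is drawn with three single bonds and no charge. C2 has four different substituents and is drawn with a defined configuration. Electronic energies in the gas phase are used throughout; each reaction energy is taken between the separate, relaxed molecules of the two sides; one set of geometries, optimised at B3LYP-D3(BJ)/def2-SVP, serves both levels. At B3LYP-D3(BJ)/def2-SVP this step's reaction energy is -75.1 kcal/mol; at B3LYP-D3(BJ)/def2-TZVP it is -68.1 kcal/mol; the shift is +7.0 kcal/mol. Among the 482 steps counted for this class, the shift has its median at +7.2 kcal/mol; +5.8 kcal/mol to +8.2 kcal/mol holds eight of ten; this step, one of those counted, lies inside that span. With a further step of this class in hand, the reaction energy at B3LYP-D3(BJ)/def2-TZVP is estimated as the one at B3LYP-D3(BJ)/def2-SVP plus 7.2 kcal/mol, usually to within 1.4 kcal/mol, as far as that span reaches from the median; such a margin covers the move from one level to the other and says nothing of the error left at the second. Applied to this step, the rule turns -75.1 kcal/mol into -67.9 kcal/mol (plus 7.2 kcal/mol); the value computed at B3LYP-D3(BJ)/def2-TZVP is -68.1 kcal/mol, a gap of 0.2 kcal/mol, inside the margin.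

How often such an estimate holds was counted on some computed cases of the class; for further cases it may hold less often.

B3LYP-D3(BJ)/def2-TZVP puts this step's reaction energy too high: on the same geometries ωB97M-V/def2-TZVP gives -79.3 kcal/mol.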